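The forecaster could see the drawn structures, the list of bonds that change, the level of theory and the medium; no energy, no length and no bond order of the calculation was at hand. The reactant `[H]/N=[C:4](\[NH2:1])[CH:3](C)[C:2](C)=O` carries an amino group, N1, on the carbon C4, which is also doubly bonded to an imine nitrogen. C4 is joined to the methine carbon C3, which bears a methyl group, and C3 is joined to the ketone carbon C2, which bears its own methyl group. The products are `C[CH:3]=[C:4]=N` and `C[C:2](=O)[NH2:1]`. Read off these drawings, C2-N1 forms, C3-C2 breaks and C4-N1 breaks, while C3-C4 rises to a double bond. The four reacting atoms N1, C2, C3 and C4 close a ring of four atoms at the transition state. In effect the acetyl group passes from C3 to N1, and N1 leaves C4 with it.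

The forecaster reasoned that C2 would act as the electrophile and that N1 would be a good enough nucleophile to attack it. It reasoned that the addition of nitrogen to the carbonyl carbon would be the part of the motion that runs in front, so that the new bond should already be close to a bonding distance at the transition state. The forecaster thought that the loss of N1 from C4 would be eased by the cumulated bond developing toward C3, and it expected this cleavage to trail, with the bond stretched to a limited degree. The forecaster judged that a new bond in front and a trailing cleavage would place the transition state in the middle region between reactant and products. On the energy, the forecaster argued that a four-centre arrangement would force poor orbital alignment. It reasoned that two sigma bonds would have to break while only a partial amide bond would be there to pay for them, so the barrier should stand above ordinary pericyclic values.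

Now the geometry of the calculation. On the reactant side it gives C3-C2 at 1.53 Å at the reactant end of the path and C4-N1 at 1.38 Å. The saddle point shows lengths of 1.58 Å for C2-N1 and 2.41 Å for C3-C2 and 1.54 Å for C4-N1 at the transition state. The amide bond ends as C2-N1 at 1.37 Å at the product end of the path. How far has each bond changed at the saddle point? For this question, the bond orders are of Wiberg's kind, in the IAO basis and the charges are IAO charges, at B3LYP-D3(BJ)/def2-SVP. The calculation gives a C2-N1 bond order of 0.75 at the transition state and a C4-N1 bond order of 0.81. For the carbon-carbon bond that breaks it gives a C3-C2 bond order of 0.25, and for the one that stays a C3-C4 bond order of 1.31. In terms of progress, C2-N1 has made 62% of its change in bond order, and C4-N1 has made 32% of its change in bond order. For the third bond, C3-C2 has made 74% of its change in bond order. As to the sequence, at the transition state, C2-N1 is further along than C4-N1, and C3-C2 is further along than C4-N1 at the transition state. In bond order, the guess that the addition of nitrogen would run in front does not hold, since C3-C2 is also further along than C2-N1. The calculation also gives a synchronicity of 0.78 at the transition state, and on average the three forming and breaking bonds stand at 56% of their change in bond order at the transition state. The charges locate the shift of electrons: on the methine carbon the calculation gives -0.16 e on C3 at the reactant end of the path and -0.32 e on C3 at the transition state. On the migrating nitrogen it gives -0.50 e on N1 at the reactant end of the path and -0.29 e on N1 at the transition state.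

The remaining question is the height of the saddle point. As a convention, what follows is electronic energy at ωB97M-V/def2-TZVP on geometries from B3LYP-D3(BJ)/def2-SVP in the gas phase wherever nothing else is named, with each barrier counted from the minimum at the reactant end of the path. The calculation gives a barrier of 69.4 kcal/mol in electronic energy above the minimum at the reactant end of the path at ωB97M-V/def2-TZVP//B3LYP-D3(BJ)/def2-SVP in the gas phase. For the whole step it gives a reaction energy of 22.4 kcal/mol in electronic energy between the minima at the two ends of the path at ωB97M-V/def2-TZVP//B3LYP-D3(BJ)/def2-SVP in the gas phase.

The verdicts go item by item. On the barrier: the blind forecast of 44.0 kcal/mol for the barrier in electronic energy above the minimum at the reactant end of the path at ωB97M-V/def2-TZVP//B3LYP-D3(BJ)/def2-SVP in the gas phase came out 25.4 kcal/mol too low. On the new bond to nitrogen: the blind forecast of 1.65 Å for C2-N1 at the transition state came out 0.07 Å too long, which counts as a hit. On the bond from C4 to nitrogen: the forecast of 1.75 Å for C4-N1 came out 0.21 Å too long. On the position along the path: the blind forecast that the transition state would be central holds: the transition state is central.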